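`CC(=O)[CH:8]=[N+:1]=[N-:5].CC(=O)N[C:6](C)=[CH2:3]`

Notes to self on what "the barrier" means for this cycloaddition. Two bonds have to be made: C8-C6 forms and N5-C3 forms. No bond is marked as breaking. The drawn structures also show C6-C3, a double bond in the enamide, and C8-N1, a double bond in the diazo ketone, as single bonds in the product ring.

The partners are the diazo ketone `CC(=O)[CH:8]=[N+:1]=[N-:5]` and the enamide `CC(=O)N[C:6](C)=[CH2:3]`. In the diazo ketone, C8 bears the acetyl group and is joined to N1, which is joined to the terminal N5. In the enamide, C6 bears a methyl group and the acetamido nitrogen, and C3 is the methylene end. The product is `CC(=O)N[C@@:6]1(C)[C@@H:8](C(C)=O)[N:1]=[N:5][CH2:3]1`, a ring of five members running C6, C8, N1, N5, C3. At the saddle point the reacting atoms form a ring of five atoms, and the carbonyl group of the diazo ketone is turned s-trans to the C8-N1 bond.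

Questions to keep apart. How high is the saddle point? Counted from where? Does the answer depend on the level used for the energy?

Convention before any energy: what follows is electronic energy at ωB97M-V/def2-TZVP on geometries from B3LYP-D3(BJ)/def2-SVP in the gas phase wherever nothing else is named, with each barrier counted from the separated molecules.

With that convention, the saddle point stands at a barrier in electronic energy above the separated molecules at ωB97M-V/def2-TZVP//B3LYP-D3(BJ)/def2-SVP in the gas phase that comes to 19.9 kcal/mol.

Now the starting point of the count. The two molecules can meet and settle into a complex, and that complex is a zero of its own. For the same saddle point the calculation finds a barrier in electronic energy above the complex of the two partners at ωB97M-V/def2-TZVP//B3LYP-D3(BJ)/def2-SVP in the gas phase that comes to 29.3 kcal/mol. Both numbers are correct; always write down which zero goes with which.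

How far apart do the two zeros lie at the level of the geometry itself? There, counted from the complex of the two partners the barrier in electronic energy at B3LYP-D3(BJ)/def2-SVP in the gas phase is 11.3 kcal/mol higher than counted from the separated molecules. The depth of the complex is no sharp number here: in a double-zeta basis close partners borrow each other's basis functions, and that lowers both the complex and the transition state by a few kcal/mol against the separated molecules.

Next the level of theory, with the zero back at the separated molecules. Same geometries throughout, only the energy evaluation is swapped: with the saddle point and the minima on both sides kept as optimised at B3LYP-D3(BJ)/def2-SVP, the barrier in electronic energy above the separated molecules in the gas phase comes to 14.5 kcal/mol at B3LYP-D3(BJ)/def2-SVP, 18.9 kcal/mol at B3LYP-D3(BJ)/def2-TZVP, 22.1 kcal/mol at M06-2X/def2-TZVP, 14.3 kcal/mol at PBE0-D3(BJ)/def2-SVP and 19.9 kcal/mol at ωB97M-V/def2-TZVP.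

The shifts against the geometry's own level, one at a time. For the change of basis alone, set against B3LYP-D3(BJ)/def2-SVP, B3LYP-D3(BJ)/def2-TZVP//B3LYP-D3(BJ)/def2-SVP raises the barrier, counted from the separated molecules, by 4.3 kcal/mol, both in electronic energy in the gas phase. For the next functional, set against B3LYP-D3(BJ)/def2-SVP, M06-2X/def2-TZVP//B3LYP-D3(BJ)/def2-SVP raises the barrier, counted from the separated molecules, by 7.5 kcal/mol, both in electronic energy in the gas phase. For the remaining one, set against B3LYP-D3(BJ)/def2-SVP, PBE0-D3(BJ)/def2-SVP//B3LYP-D3(BJ)/def2-SVP moves the barrier, counted from the separated molecules, by 0.2 kcal/mol, which counts as about the same, both in electronic energy in the gas phase.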